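`C/[CH:1]=[S+:9]/[O-:5].O=C(c1ccco1)[CH:7]=[CH2:2]`

C1 of the sulfine carries a methyl group and one hydrogen, with S9 double-bonded to it and O5 on S9; S9 bears the formal positive charge and O5 the negative one. The alkene partner is a ketone: C7 carries one hydrogen and the carbonyl group, the carbonyl carbon is joined to a furan ring at the ring carbon next to the furan oxygen, and C2 is the methylene end. Drawn out, the two partners meet like this: `C/[CH:1]=[S+:9]/[O-:5].O=C(c1ccco1)[CH:7]=[CH2:2]>>C[C@H:1]1[S:9][O:5][C@H:7](C(=O)c2ccco2)[CH2:2]1`. The step drawn here, read from left to right, is a 1,3-dipolar cycloaddition of a sulfine (a thiocarbonyl oxide) to an alkene. This sulfine has two forms, and this step starts from the one with the larger group on carbon across from the oxygen; its barrier and reaction energy count from that form alone. Two bonds form: C1-C2 joins the sulfine carbon to the methylene end, and O5-C7 joins the sulfine oxygen to the carbon bearing the ketone. C1-S9 drops to a single bond, and C2-C7 drops to a single bond. The product is a neutral five-membered ring running C1, S9, O5, C7, C2, and C1 and C7 are its two stereocentres as drawn. One level serves throughout, B3LYP-D3(BJ)/def2-SVP, and the energies are electronic; the zero of every barrier is the separated molecules; no structure was relaxed in a solvent model: each such model acts on the gas-phase geometries as they are. For this step a barrier of 3.2 kcal/mol in the gas phase stands beside one of 5.5 kcal/mol in a conductor-like polarizable continuum model of acetonitrile; that makes a shift of +2.3 kcal/mol. Among the steps counted for the class, 492 in all, the same change of medium shifts the barrier by +2.5 kcal/mol in the median, and by +1.2 kcal/mol to +3.6 kcal/mol in eight of ten; this step, itself counted, lies within that span. Where a further step of this class comes in, add 2.5 kcal/mol to its barrier in the gas phase to estimate the one in the conductor-like model of acetonitrile; the margin that goes with the estimate is 1.3 kcal/mol, the span's greatest distance from the median; no error of a continuum model is in that margin, only the spread of the shift; at 1.3 kcal/mol the margin is over half of the median's 2.5 kcal/mol: the rule says which way the barrier shifts rather than how far. Taking this step as the case, 3.2 kcal/mol plus 2.5 kcal/mol is 5.7 kcal/mol, while the conductor-like model of acetonitrile gives 5.5 kcal/mol, and that leaves 0.2 kcal/mol, inside the margin; with nothing added the gap would be 2.3 kcal/mol. The def2-SVP basis is too small for the bonds of oxidised sulfur. B3LYP-D3(BJ)/def2-SVP puts this step's gas-phase barrier too low: on the same geometries ωB97M-V/def2-TZVP gives 14.6 kcal/mol.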